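Which bonds must be broken and which made, between which labelled atoms, in `CC[C:5]1=[CH:3][CH:6]=[CH:9][CH2:1][S:2](=O)(=O)[CH2:8]1>>CC[C:5](/[CH:3]=[CH:6]\[CH:9]=[CH2:1])=[CH2:8].O=[S:2]=O`? The step drawn here, read from left to right, is a cheletropic loss of sulfur dioxide from a 2,7-dihydrothiepine 1,1-dioxide to a hexa-1,3,5-triene whose middle double bond is cis along the chain.

The two bonds to break are C1-S2 and C8-S2, the two links of S2 to carbon. Three bonds between carbons gain a second bond: C1-C9 rises to a double bond, C3-C6 rises to a double bond, and C5-C8 rises to a double bond. Two others give one up: C3-C5 drops to a single bond, and C6-C9 drops to a single bond. No pair of atoms that stands apart in the reactant becomes bonded.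

The reactant is one molecule, a seven-membered ring of six carbon atoms and one sulfur atom. Its ring atoms in sequence are S2, C1, C9, C6, C3, C5 and C8. S2 carries two oxygen atoms. C1 and C8 each carry two hydrogen atoms, while C3, C6 and C9 carry one each. C5 carries an ethyl group and no hydrogen. The product side holds two molecules. One is an open carbon chain with three double bonds, with C1 and C8 as its two ends. The other is sulfur dioxide, made up of S2 and its two oxygen atoms.

One set of geometries, optimised at B3LYP-D3(BJ)/def2-SVP, serves both levels; all energies are electronic energies in the gas phase; each reaction energy is taken between the separate, relaxed molecules of the two sides. For this step the calculation gives a reaction energy of 17.3 kcal/mol at B3LYP-D3(BJ)/def2-SVP and of 19.9 kcal/mol at B3LYP-D3(BJ)/def2-TZVP: the reaction energy shifts by +2.6 kcal/mol. For this class (137 counted steps), the median shift is +3.2 kcal/mol and eight of ten fall between +1.7 kcal/mol and +3.9 kcal/mol; this step, one of those counted, lies inside that span. Given a further step of the class, the reaction energy at B3LYP-D3(BJ)/def2-TZVP is estimated as the one at B3LYP-D3(BJ)/def2-SVP plus 3.2 kcal/mol, give or take 1.5 kcal/mol (how far that span reaches from its median); it is the shift's spread that the margin measures: how near either level comes to the true value is another matter. Applied to this step, the rule turns 17.3 kcal/mol into 20.5 kcal/mol (plus 3.2 kcal/mol); at B3LYP-D3(BJ)/def2-TZVP the calculation gives 19.9 kcal/mol; the two values lie 0.6 kcal/mol apart, inside the margin.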